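`C[C:1]#[N+:8][N-:2][C:4]1=[C:7]([CH3:5])CCCC1`

Which bonds change in this step of a nitrile imine, and what does the calculation give for it? A methyl group sits on the nitrile carbon C1, and a second methyl carbon, C5, which carries H5, sits on the ring carbon C7 in `C[C:1]#[N+:8][N-:2][C:4]1=[C:7]([CH3:5])CCCC1>>C/[CH:1]=[N:8]/[N:2]=[C:4]1/CCCC[C:7]1=[CH2:5]`. The step drawn here, read from left to right, is a [1,6] shift of hydrogen from a methyl group, cis to the dipole on the far carbon of the vinyl group, to the nitrile carbon of an N-vinyl nitrile imine, giving an azine. This shift is one of two rival steps of this nitrile imine, and this calculation does not show it to beat the other, ring closure to a 4H-pyrazole.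

The reactant holds a six-membered ring of carbon atoms. Within that ring, C4 and C7 are joined by a double bond. C4 bears N2, N2 is bonded to N8, and N8 is triple-bonded to C1; N8 carries a formal positive charge and N2 a formal negative one. The product is an azine with no formal charges. H5 passes from C5 to C1: H5-C1 is the new bond and H5-C5 is lost. N8-C1, triple in the reactant, is a double bond in the product. C4-N2 rises to a double bond, C7-C4 drops to a single bond, and C5-C7 rises to a double bond. In the product, C5 is a terminal methylene carbon on C7, and C1 is a carbon with one hydrogen, double-bonded to N8.

Reaction energies are differences between the reactant and the product, each at its lowest located minimum; electronic energies in the gas phase are used throughout; the two levels differ in how the energy is computed, not in the structures: the geometries are those of B3LYP-D3(BJ)/def2-SVP. This step's reaction energy reads -18.0 kcal/mol at B3LYP-D3(BJ)/def2-SVP and -26.1 kcal/mol at ωB97M-V/def2-TZVP: the reaction energy shifts by -8.1 kcal/mol. For this class (99 counted steps), the shift has a median of -7.2 kcal/mol, eight of ten from -8.6 kcal/mol to -5.9 kcal/mol; this step is among those counted and lies inside that span. On a further step of the class, its reaction energy at B3LYP-D3(BJ)/def2-SVP less 7.2 kcal/mol stands for the one at ωB97M-V/def2-TZVP; 1.4 kcal/mol is the margin, that span's farthest reach from its median; that margin is on the change of level alone. Applied to this step, the rule turns -18.0 kcal/mol into -25.2 kcal/mol (less 7.2 kcal/mol); the value computed at ωB97M-V/def2-TZVP is -26.1 kcal/mol, 0.9 kcal/mol away, inside the margin; taken over unchanged, the value at B3LYP-D3(BJ)/def2-SVP would lie 8.1 kcal/mol from the one at ωB97M-V/def2-TZVP.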